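What margin do I keep on the barrier of a further step of this kind, once I know this one?

Look first at the groups on the reacting atoms in `COC(=O)[CH:3]=[N+:7]=[N-:9].COC[CH:5]=[S:2]>>COC[C@@H:5]1[N:9]=[N:7][C@@H:3](C(=O)OC)[S:2]1`. C3 carries one hydrogen and the methyl ester group, and a double bond joins it to N7, the central nitrogen with the formal positive charge; the terminal N9 has the formal negative charge. In the partner, C5 carries one hydrogen and a methoxymethyl group, and a double bond joins it to S2, which bears nothing else.

The step drawn here, read from left to right, is a 1,3-dipolar cycloaddition of a diazo compound to a thiocarbonyl group.

Two bonds form: C3-S2 joins the diazo carbon to the sulfur, and N9-C5 joins the terminal nitrogen to the thiocarbonyl carbon. S2-C5 drops to a single bond in the same step, and C3-N7 drops to a single bond too. The new ring in `COC[C@@H:5]1[N:9]=[N:7][C@@H:3](C(=O)OC)[S:2]1` has five atoms and no formal charge: S2 now bears both C3 and C5, N9 is bonded to C5, and C3 and C5 are each drawn as stereocentres, C3 with the ester group and C5 with the methoxymethyl group.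

The two barriers told here count from the separated molecules; in this class two molecules meet at the saddle point; all at B3LYP-D3(BJ)/def2-SVP, geometries and harmonic frequencies too, as ideal gases at 298.15 K and 1 atm each. Zero-point energy, thermal enthalpy and entropy all change on the way up; the first two changes, and minus the temperature times the third, make the electronic barrier a free energy of activation. This step's barrier: 2.9 kcal/mol in electronic energy, 17.1 kcal/mol in free energy; the correction is +14.2 kcal/mol. +13.2 kcal/mol is the entropy term by itself: where two molecules moved and turned freely, one unit does so at the saddle point, and the rest has become vibration. The class is counted over 44 steps: their median correction is +14.4 kcal/mol, and four in five of them fall between +13.7 kcal/mol and +14.9 kcal/mol; the step told here lies inside that range. A margin of 0.7 kcal/mol around the electronic barrier plus 14.4 kcal/mol took in at least four in five of these steps: keep it for a further step. Here: 17.3 kcal/mol by the sum, 17.1 kcal/mol by the calculation: 0.2 kcal/mol apart, inside the margin.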